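In `CN(C)C(=O)[N-:6]/[N+:4](C)=[N:7]/C.C[C:3]#[CH:9]>>CN(C)C(=O)[N:6]1[N:4](C)[N:7](C)[C:3](C)=[CH:9]1` the bonds to be made are N7-C3 and N6-C9. As drawn, from left to right, this step is a 1,3-dipolar cycloaddition of an azimine to an alkyne. No bond breaks outright in this step. N7-N4 drops to a single bond, and C3-C9 drops to a double bond. N4-N6 is drawn as a single bond on both sides. The azimine `C/[N:7]=[N+:4](\C)[N-:6]C(=O)N(C)C` is an open chain of three nitrogen atoms, with N4 in the middle. N4 carries a methyl group and the formal positive charge, and it is joined to N7 by a double bond and to N6 by a single bond. N7, at one end of the chain, carries a methyl group. N6, at the other end, carries the formal negative charge and a dimethylcarbamoyl group, a carbonyl carbon bearing a dimethylamino group. The alkyne `[CH:9]#[C:3]C` is propyne: its triple bond joins C3, which carries a methyl group, to C9, which carries one hydrogen. The new bonds link the ends of the nitrogen chain to the ends of the triple bond, with the methyl-bearing N7 bonding to the methyl-bearing C3 and the carbamoyl-bearing N6 bonding to the hydrogen-bearing C9. At the saddle point the reacting atoms form a ring of five atoms. The product `C[C:3]1=[CH:9][N:6](C(=O)N(C)C)[N:4](C)[N:7]1C` is a neutral five-membered ring of three nitrogen atoms and two carbon atoms, and its one ring double bond is C3-C9. Geometries from B3LYP-D3(BJ)/def2-SVP; on them electronic energies in the gas phase, barriers from the separated molecules. 17.5 kcal/mol at M06-2X/def2-TZVP, 17.1 kcal/mol at ωB97M-V/def2-TZVP: this step's barrier moves by -0.4 kcal/mol between the two. Eight of ten of the 255 steps of its class computed alike show a move between -1.7 kcal/mol and -0.2 kcal/mol, with a median of -0.9 kcal/mol: this step lies inside that span. What to allow for on a next step of this class computed alike: 0.8 kcal/mol around the barrier at M06-2X/def2-TZVP with the class's median added, as in eight of ten or more of these steps. This step's own sum, 16.6 kcal/mol, misses its barrier at ωB97M-V/def2-TZVP by 0.5 kcal/mol: within the allowance.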